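`CS[C:2](=[S:6])[O:1][CH2:4][CH2:7]CC#N>>CS[C:2]([SH:6])=[O:1].N#CC[CH:7]=[CH2:4]`

`CS[C:2](=[S:6])[O:1][CH2:4][CH2:7]c1ccc(C)cc1>>CS[C:2]([SH:6])=[O:1].Cc1ccc([CH:7]=[CH2:4])cc1`

Read from left to right, both reactions drawn here are of one class: each is a Chugaev elimination.

One group is all that differs between the two structures: C7 bears a cyanomethyl group in the cyanomethyl member and a 4-methylphenyl group in the 4-methylphenyl member. Each reactant is a methyl xanthate: C2 carries a methylthio group, a double bond to S6 and a single bond to O1, and O1 leads into a two-carbon chain, C4 and then C7. C4 is a methylene; C7 holds H7 and the varied group. In both members one bond forms and two break: S6-H7 forms, C7-H7 breaks and C4-O1 breaks. The reacting atoms form a ring of six atoms at the transition state. C7-C4 rises to a double bond, O1-C2 rises to a double bond and C2-S6 drops to a single bond. The varied group sits directly on a reacting atom, the carbon that gives up H7. In the cyanomethyl member the cyano group hangs on the carbon bonded to C7; in the 4-methylphenyl member a ring carbon is bonded to C7 and the methyl group stands opposite it on the ring. Both members release `CS[C:2](=[O:1])[SH:6]`, which holds the new S6-H7 bond. The other product is an alkene, `[CH2:4]=[CH:7]CC#N` for the cyanomethyl member and `[CH2:4]=[CH:7]c1ccc(C)cc1` for the 4-methylphenyl member, with C4 as its methylene end and the varied group on C7.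

Two barriers that lie 1.0 kcal/mol or less apart count as too close to call; the zero of both barriers is the reactant at its lowest located minimum; every barrier below is computed at B3LYP-D3(BJ)/def2-SVP in the gas phase; the geometries come from B3LYP-D3(BJ)/def2-SVP for both kinds of energy, the harmonic frequencies from the same level; the free energies are for 298.15 K, each molecule taken as an ideal gas at 1 atm.

The cyanomethyl member comes to a barrier of 41.0 kcal/mol in electronic energy, the 4-methylphenyl member to one of 38.0 kcal/mol: the 4-methylphenyl member has the lower barrier, by 3.0 kcal/mol.

The cyanomethyl member's barrier stands at 35.1 kcal/mol and the 4-methylphenyl member's at 33.1 kcal/mol in free energy: the 4-methylphenyl member has the lower barrier, by 2.0 kcal/mol.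

Going from electronic energy to free energy, the barrier of the cyanomethyl member moves by -5.9 kcal/mol, that of the 4-methylphenyl member by -4.9 kcal/mol; the gap between the two, counted as the 4-methylphenyl member's barrier less the cyanomethyl member's, changes from -3.0 kcal/mol to -2.0 kcal/mol, by 1.0 kcal/mol.

For the 124 pairs counted in this class, which 141 reactions make up, by size, the median move is 5.1 kcal/mol for a barrier and 0.7 kcal/mol for a gap, and eight gaps of ten move by 1.4 kcal/mol or less; 86 of the pairs have a gap that is called in electronic energy: in free energy the order is kept in 70 of these, turned round in none and too close to call in 16; this pair is among those counted.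

Turning to a further pair of the class, carry the gap over from electronic energy to free energy unchanged and allow 1.4 kcal/mol, which covers eight cases of ten; a barrier by itself moves by 5.1 kcal/mol in the median, at least twice as far as a gap (0.7 kcal/mol); these numbers leave aside how near the harmonic treatment comes to the truth.

This pair's gap moves by 1.0 kcal/mol, within the allowance of 1.4 kcal/mol; the 4-methylphenyl member has the lower barrier in electronic energy and in free energy alike: the order holds.

How often such an estimate holds was counted on some computed cases of the class; for further cases it may hold less often.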